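Note to self, drawing in front of me, numbers later: `c1csc([C:3]#[N+:5][O-:6])c1.O=C[C:9](Cl)=[CH2:8]>>O=C[C@@:9]1(Cl)[C:3](c2cccs2)=[N:5][O:6][CH2:8]1`. C3 carries a thiophene ring, joined through the ring carbon next to sulfur, and it has a triple bond to N5. N5 carries the formal plus charge and O6 the formal minus charge. That makes a chain of three atoms, C3, N5 and O6, with a carbon at one end and an oxygen at the other. In the other molecule, C9 holds a chlorine and an aldehyde group and has a double bond to C8. C8 is a methylene end, with hydrogens as its only substituents.

Now the product as drawn. C3-C9 is a new bond and O6-C8 is a new bond, so a ring of five atoms closes: C3, N5, O6, C8 and C9. C9-C8 drops to a single bond. C3 and N5 stay joined, now by a double bond as drawn. The chlorine and the aldehyde group stay on C9, and the thiophene ring stays on C3.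

As drawn, from left to right, this step is a 1,3-dipolar cycloaddition of a nitrile oxide to an alkene.

The saddle point and the minima on both sides were optimised at B3LYP-D3(BJ)/def2-SVP, and the other two levels are single points on those geometries. At the saddle point the reacting atoms form a ring of five atoms, and the structure is s-cis, with the oxygen of the non-reacting carbonyl group on the same side of its bond to C9 as the double bond C9-C8. Open for me: how high is this saddle point, and what does each change of level do to the barrier? For these notes, the level is B3LYP-D3(BJ)/def2-SVP in the gas phase, the energies are given in electronic energy and a barrier is counted from the separated molecules, unless something else is named.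

Take the change of basis set alone to start with, B3LYP-D3(BJ)/6-31G(d). What happens to the barrier there? From B3LYP-D3(BJ)/def2-SVP to B3LYP-D3(BJ)/6-31G(d)//B3LYP-D3(BJ)/def2-SVP the barrier, counted from the separated molecules, falls by 1.7 kcal/mol; both barriers are in electronic energy in the gas phase. The remaining level, ωB97X-D/def2-TZVP, has another functional and another basis set. What does going there do? From B3LYP-D3(BJ)/def2-SVP to ωB97X-D/def2-TZVP//B3LYP-D3(BJ)/def2-SVP the barrier, counted from the separated molecules, rises by 7.5 kcal/mol; both barriers are in electronic energy in the gas phase.

How high is the saddle point, then, level by level? With the saddle point and the minima on both sides kept as optimised at B3LYP-D3(BJ)/def2-SVP, the barrier in electronic energy above the separated molecules in the gas phase comes to 7.0 kcal/mol at B3LYP-D3(BJ)/def2-SVP, 5.3 kcal/mol at B3LYP-D3(BJ)/6-31G(d) and 14.5 kcal/mol at ωB97X-D/def2-TZVP.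

What about the two ends of the step, product against separated reactants? The calculation assigns the step a -39.3 kcal/mol reaction energy in electronic energy between the separate, relaxed molecules of the two sides at B3LYP-D3(BJ)/def2-SVP in the gas phase. Next in line comes a -42.5 kcal/mol reaction energy in electronic energy between the separate, relaxed molecules of the two sides at B3LYP-D3(BJ)/6-31G(d)//B3LYP-D3(BJ)/def2-SVP in the gas phase. The last entry for my notes is a -40.1 kcal/mol reaction energy in electronic energy between the separate, relaxed molecules of the two sides at ωB97X-D/def2-TZVP//B3LYP-D3(BJ)/def2-SVP in the gas phase.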